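`C/[C:3](=[N:7]\c1ccccc1F)[O:1][c:4]1ccccc1`

Let us start with what sits on the atoms. C3 carries a methyl group and is bonded to both O1 and N7, doubly to N7. O1 is bonded to C4 of a plain phenyl ring, and N7 bears a second aryl ring with a fluorine beside its point of attachment. We write the reaction as `C/[C:3](=[N:7]\c1ccccc1F)[O:1][c:4]1ccccc1>>C[C:3]([N:7](c1ccccc1F)[c:4]1ccccc1)=[O:1]`. C4-N7 forms and C4-O1 breaks. O1-C3 rises to a double bond and C3-N7 drops to a single bond.

As drawn, from left to right, this step is a Chapman rearrangement.

One would expect a phenyl ring with no electron-withdrawing substituent to be a poor acceptor for attack by N7. The forecaster reasoned that the tight cyclic geometry of the reacting atoms would be the dominant cost. The forecaster thought that the fluorine would have a small effect on the barrier. For the far end of the step, one would expect the trade of an imidate for an amide with a strong carbon-oxygen double bond to release a good deal of energy. Two aryl groups on the amide nitrogen should give part of that back.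

Now we need our terms: barriers are counted from the reactant at its lowest located minimum; unless something else is named they are given in electronic energy, in the gas phase, at ωB97M-V/def2-TZVP//B3LYP-D3(BJ)/def2-SVP. The calculation finds a barrier of 43.5 kcal/mol in electronic energy above the reactant at its lowest located minimum at ωB97M-V/def2-TZVP//B3LYP-D3(BJ)/def2-SVP in the gas phase. The blind forecast of 37.0 kcal/mol for the barrier in electronic energy above the reactant at its lowest located minimum at ωB97M-V/def2-TZVP//B3LYP-D3(BJ)/def2-SVP in the gas phase came out 6.5 kcal/mol too low.

Let us walk through the kinds of energy on the board. Next to that number we write a barrier of 41.8 kcal/mol in electronic energy with zero-point energy above the reactant at its lowest located minimum at ωB97M-V/def2-TZVP//B3LYP-D3(BJ)/def2-SVP in the gas phase. The enthalpy of activation is the difference in enthalpy between the saddle point and the reactant, the heat that must go in at constant pressure to reach the top. Here we have a barrier of 41.7 kcal/mol in enthalpy above the reactant at its lowest located minimum at ωB97M-V/def2-TZVP//B3LYP-D3(BJ)/def2-SVP in the gas phase. Free energy comes next, as a barrier of 42.4 kcal/mol in free energy (harmonic, 1 atm) above the reactant at its lowest located minimum at ωB97M-V/def2-TZVP//B3LYP-D3(BJ)/def2-SVP in the gas phase. With the low modes treated differently, we get a barrier of 42.0 kcal/mol in free energy (low modes after Grimme, 1 atm) above the reactant at its lowest located minimum at ωB97M-V/def2-TZVP//B3LYP-D3(BJ)/def2-SVP in the gas phase. Changing the standard state, we note a barrier of 42.4 kcal/mol in free energy (harmonic, 1 M) above the reactant at its lowest located minimum at ωB97M-V/def2-TZVP//B3LYP-D3(BJ)/def2-SVP in the gas phase. The same change on the Grimme treatment brings us to a barrier of 42.0 kcal/mol in free energy (low modes after Grimme, 1 M) above the reactant at its lowest located minimum at ωB97M-V/def2-TZVP//B3LYP-D3(BJ)/def2-SVP in the gas phase.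

Now we hold the structures still and change the method. Keeping the structures of the saddle point and of the minima on both sides as B3LYP-D3(BJ)/def2-SVP gave them, the barrier in electronic energy above the reactant at its lowest located minimum in the gas phase is 42.1 kcal/mol at B3LYP-D3(BJ)/def2-SVP, 41.7 kcal/mol at B3LYP-D3(BJ)/def2-TZVP, 46.8 kcal/mol at M06-2X/6-31G(d), 44.0 kcal/mol at ωB97X-D/def2-SVP and 43.5 kcal/mol at ωB97M-V/def2-TZVP. Staying with the same functional, in electronic energy in the gas phase, the change from B3LYP-D3(BJ)/def2-SVP to B3LYP-D3(BJ)/def2-TZVP//B3LYP-D3(BJ)/def2-SVP moves the barrier, counted from the reactant at its lowest located minimum, by 0.5 kcal/mol, which counts as about the same. With another functional and another basis set, in electronic energy in the gas phase, the change from B3LYP-D3(BJ)/def2-SVP to M06-2X/6-31G(d)//B3LYP-D3(BJ)/def2-SVP raises the barrier, counted from the reactant at its lowest located minimum, by 4.7 kcal/mol. Then, on the same basis set, in electronic energy in the gas phase, the change from B3LYP-D3(BJ)/def2-SVP to ωB97X-D/def2-SVP//B3LYP-D3(BJ)/def2-SVP raises the barrier, counted from the reactant at its lowest located minimum, by 1.8 kcal/mol.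

Last on the board come the continuum models. Going from the gas phase to a conductor-like polarizable continuum model of toluene at B3LYP-D3(BJ)/def2-SVP, in electronic energy, moves the barrier, counted from the reactant at its lowest located minimum, by 0.6 kcal/mol, which counts as about the same. And going from the gas phase to the SMD (solvation model based on density) continuum model of acetonitrile at B3LYP-D3(BJ)/def2-SVP, in electronic energy, lowers the barrier, counted from the reactant at its lowest located minimum, by 1.4 kcal/mol.

Where does the step lead? We note a reaction energy of -15.1 kcal/mol in electronic energy between the minima at the two ends of the path at B3LYP-D3(BJ)/def2-SVP in the gas phase. The step has a reaction energy of -13.9 kcal/mol in electronic energy between the minima at the two ends of the path at ωB97M-V/def2-TZVP//B3LYP-D3(BJ)/def2-SVP in the gas phase. The two sides also show a reaction energy of -13.9 kcal/mol in electronic energy between the separate, relaxed molecules of the two sides at ωB97M-V/def2-TZVP//B3LYP-D3(BJ)/def2-SVP in the gas phase. The blind forecast of -21.0 kcal/mol for the reaction energy in electronic energy between the separate, relaxed molecules of the two sides at ωB97M-V/def2-TZVP//B3LYP-D3(BJ)/def2-SVP in the gas phase came out 7.1 kcal/mol too low.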